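`COC(=O)C[N+:4](=[CH2:8])[O-:7].CN(C)/[CH:6]=[CH:1]/C#N`

Question: what barrier does this step have at each level of theory, and by how much does each level differ from the level that gave the geometries?

As drawn, the nitrogen N4 of the nitrone carries three groups: the methylene end C8, joined by a double bond; the oxygen O7, which bears the negative charge while N4 bears the positive one; and a methylene group leading to the ester group. In the alkene, C6 carries the dimethylamino group and its neighbour C1 carries the cyano group. The step as drawn is `COC(=O)C[N+:4](=[CH2:8])[O-:7].CN(C)/[CH:6]=[CH:1]/C#N>>COC(=O)C[N:4]1[CH2:8][C@H:6](N(C)C)[C@@H:1](C#N)[O:7]1`. The step drawn here, read from left to right, is a 1,3-dipolar cycloaddition of a nitrone to an alkene.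

Reading the drawing, C8-C6 forms and O7-C1 forms, so two new bonds close a ring of five atoms: N4, C8, C6, C1 and O7. C8-N4 drops to a single bond, and so does C6-C1. In the product the dimethylamino group stays on C6 and the cyano group stays on C1. At the saddle point the reacting atoms form a ring of five atoms, and the transition state is exo.

The saddle point and the minima on both sides were optimised at B3LYP-D3(BJ)/def2-SVP in the gas phase; each other level here is a single point on those structures. How high is the barrier at the level of the geometries, what do the other levels give, and how far apart do they stand? Energies are given in electronic energy at B3LYP-D3(BJ)/def2-SVP in the gas phase and a barrier is counted from the separated molecules, unless something else is named.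

In the calculation the step faces a 15.3 kcal/mol barrier at B3LYP-D3(BJ)/def2-SVP in the gas phase, in electronic energy, above the separated molecules. The first single point yields a 24.9 kcal/mol barrier at B3LYP/def2-SVP//B3LYP-D3(BJ)/def2-SVP in the gas phase, in electronic energy, above the separated molecules. Next comes a 17.1 kcal/mol barrier at M06-2X/6-31G(d)//B3LYP-D3(BJ)/def2-SVP in the gas phase, in electronic energy, above the separated molecules. The last single point yields a 23.9 kcal/mol barrier at M06-2X/def2-TZVP//B3LYP-D3(BJ)/def2-SVP in the gas phase, in electronic energy, above the separated molecules.

Now the reaction energies, from the two sides of the step as drawn. The level of the geometries gives a -16.3 kcal/mol reaction energy at B3LYP-D3(BJ)/def2-SVP in the gas phase, in electronic energy, between the separate, relaxed molecules of the two sides. The first single point yields a -8.0 kcal/mol reaction energy at B3LYP/def2-SVP//B3LYP-D3(BJ)/def2-SVP in the gas phase, in electronic energy, between the separate, relaxed molecules of the two sides. Next comes a -29.4 kcal/mol reaction energy at M06-2X/6-31G(d)//B3LYP-D3(BJ)/def2-SVP in the gas phase, in electronic energy, between the separate, relaxed molecules of the two sides. The last single point yields a -20.6 kcal/mol reaction energy at M06-2X/def2-TZVP//B3LYP-D3(BJ)/def2-SVP in the gas phase, in electronic energy, between the separate, relaxed molecules of the two sides.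

How far does each barrier stand from that of the level of the geometries? For the dispersion term, at B3LYP-D3(BJ)/def2-SVP, in electronic energy, the D3(BJ) dispersion term lowers the barrier, counted from the separated molecules, by 9.6 kcal/mol. For the next single point, set against B3LYP-D3(BJ)/def2-SVP, M06-2X/6-31G(d)//B3LYP-D3(BJ)/def2-SVP raises the barrier, counted from the separated molecules, by 1.8 kcal/mol; both barriers are in electronic energy in the gas phase. For the last one, set against B3LYP-D3(BJ)/def2-SVP, M06-2X/def2-TZVP//B3LYP-D3(BJ)/def2-SVP raises the barrier, counted from the separated molecules, by 8.6 kcal/mol; both barriers are in electronic energy in the gas phase.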